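Begin with the ring of five reacting atoms at the saddle point of `CC[C:4](C(=O)OC)=[N+:8]=[N-:2].C[C:5]#[C:3]Br>>CC[C@@:4]1(C(=O)OC)[N:8]=[N:2][C:5](C)=[C:3]1Br`: C4, N8, N2, C5 and C3, closed by the contacts C4-C3 and N2-C5. The calculation has the ester carbonyl group s-trans to the reacting C4-N8 double bond in this transition state.

What do you have on each side of the arrow? The left-hand partner, `CC[C:4](=[N+:8]=[N-:2])C(=O)OC`, is a diazo ester. C4 carries an ethyl group and the methyl ester group, and a double bond joins it to N8, which is joined by a double bond to the terminal N2. As drawn, N8 bears the formal plus charge and N2 the formal minus charge. The other partner, `C[C:5]#[C:3]Br`, is a short alkyne: C5 carries a methyl group, C3 carries bromine, and a triple bond joins them.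

Now read the product, `CC[C@@:4]1(C(=O)OC)[N:8]=[N:2][C:5](C)=[C:3]1Br`. Which new bonds do you find? C4-C3 forms and N2-C5 forms, so each end of the diazo unit has taken hold of one end of the triple bond. Notice which ends: the carbon with the bromine is joined to C4, and the carbon with the methyl group is joined to N2.

What becomes of the old bonds? C4-N8 drops to a single bond, and C3-C5 goes from a triple to a double bond. N8 and N2 are drawn with a double bond on both sides of the arrow, and the product bears no formal charges. Does anything leave? No: every atom of both partners stands in the product, and the bromine is still on C3. C4 now has four single bonds, to four different neighbours, and the product is drawn with one definite configuration at that centre.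

No structure was relaxed in a solvent: each number there rests on single points at the gas-phase geometries and is set against the gas phase; energies are electronic, at B3LYP-D3(BJ)/def2-SVP, the barrier counted from the complex of the two partners; 0.5 kcal/mol or less counts as about the same. The calculation gives a barrier of 20.7 kcal/mol in the gas phase. With the conductor-like model, acetonitrile raises the barrier by 0.5 kcal/mol; toluene raises it by 0.2 kcal/mol: both count as about the same as in the gas phase. With SMD, acetonitrile leaves the barrier unchanged to the tenth of a kcal/mol; toluene lowers it by 0.2 kcal/mol: both count as about the same as in the gas phase. The conductor-like model and SMD lie within 0.5 kcal/mol of each other in the barrier, for each solvent. The charges are IAO charges. The labelled atoms are C4, the carbon with the ethyl and ester groups, N8 and N2 of the diazo unit, and the alkyne carbons C5, with the methyl group, and C3, with the bromine; at them C4-C3 and N2-C5 form, C4-N8 drops to a single bond, and C3-C5 goes from a triple to a double bond. Signs aside, the labelled atoms bear 0.22 e less charge at the transition state than at the reactant end of the path. Take 100 steps computed alike whose labelled atoms bear over 0.10 e less charge, signs aside, at the transition state: acetonitrile in the conductor-like model lowers the barrier in 31 of them, leaves it about the same in 35 and raises it in 34; this step is among the 35 with about the same barrier; in SMD acetonitrile leaves this step's barrier about the same.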